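`C[C:10]1=[CH:2][CH2:7][S:6](=O)(=O)[CH2:9][CH:1]=[C:3]1c1ccccc1Cl`

The question is which bonds change in the step below, and what its barrier teaches for a further step of its class. The sulfur S6 of `C[C:10]1=[CH:2][CH2:7][S:6](=O)(=O)[CH2:9][CH:1]=[C:3]1c1ccccc1Cl` carries two oxygens and has a methylene group on each side, C7 and C9. Next to C7 stands the alkene carbon C2, which bears one hydrogen and is double-bonded to C10, and C10 carries a methyl group. Next to C9 stands the alkene carbon C1, also with one hydrogen, which is double-bonded to C3, and C3 carries an ortho-chlorophenyl group. A single bond between C10 and C3 completes the seven-membered ring. The step as drawn is `C[C:10]1=[CH:2][CH2:7][S:6](=O)(=O)[CH2:9][CH:1]=[C:3]1c1ccccc1Cl>>C/[C:10]([CH:2]=[CH2:7])=[C:3](\c1ccccc1Cl)[CH:1]=[CH2:9].O=[S:6]=O`. The step drawn here, read from left to right, is a cheletropic loss of sulfur dioxide from a 2,7-dihydrothiepine 1,1-dioxide to a hexa-1,3,5-triene whose middle double bond is cis along the chain. In the triene that forms, the chain runs cis through the middle double bond, so the two other groups on that bond, one of them a methyl group, stand cis to each other; whether the bond is labelled E or Z depends only on the priority ranks of its groups. Two bonds break, C7-S6 and C9-S6, and S6 leaves with its two oxygens as sulfur dioxide, `O=S=O`. The six carbons that remain form the chain of the triene `[CH2:7]=[CH:2]/[C:10](C)=[C:3](\[CH:1]=[CH2:9])c1ccccc1Cl`. C7-C2 rises to a double bond, and C1-C9 rises to a double bond. C2-C10 drops to a single bond, and C3-C1 drops to a single bond. C10-C3 rises to a double bond. C7 and C9 now end the chain as methylene carbons, and the middle double bond of the chain lies between C10, with its methyl group, and C3, with its aryl group. Both barriers count from the reactant at its lowest located minimum, at B3LYP-D3(BJ)/def2-SVP in the gas phase, with geometries and harmonic frequencies of that level; in this class one molecule passes through the saddle point. The zero-point energy is the vibrational energy left at absolute zero; the saddle point's share less the starting point's is added to the electronic barrier. For this step the calculation gives 22.6 kcal/mol in electronic energy and 19.6 kcal/mol with zero-point energy: its correction is -3.0 kcal/mol. The class is counted over 109 steps: their median correction is -2.7 kcal/mol, and four in five of them fall between -3.0 kcal/mol and -2.5 kcal/mol; the step told here lies at the lower end of that range. With 2.7 kcal/mol taken off, the electronic barrier met the barrier with zero-point energy within 0.3 kcal/mol in at least four of five counted steps; the same serves for a further step of the class. Tried on this step: 22.6 kcal/mol with 2.7 kcal/mol taken off comes to 19.9 kcal/mol; the calculation gives 19.6 kcal/mol: 0.3 kcal/mol off, inside the margin.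

How often such an estimate holds was counted on some computed cases of the class; for further cases it may hold less often.

On the same geometries the more reliable ωB97M-V/def2-TZVP gives this step an electronic barrier of 39.5 kcal/mol.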